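Which bonds change in this step, and how high is its barrier? In `CCO[C@H:5]1[C:7](=O)[CH:3]=[C:1]1Cl>>CCO/[CH:5]=[C:1](\Cl)[CH:3]=[C:7]=O`, the ethoxy group sits on C5, chlorine sits on C1, the carbonyl oxygen sits on C7, and C3 bears one hydrogen. As drawn, from left to right, this step is an electrocyclic ring opening of a cyclobutenone to a vinylketene.

The reactant holds a ring of four carbons, with C5, C7, C3 and C1 in that order around it. C5 is the one saturated ring carbon: it bears the ethoxy group through its oxygen, carries one hydrogen, is bonded to C7 and C1, and is a stereocentre as drawn. C7 is the ketone carbon, bonded to C5 and C3. C3 and C1 share the double bond of the ring, so the chlorine stands on an alkene carbon. C5 therefore lies between the carbon that bears chlorine and the carbonyl carbon, and C3 lies between the carbonyl carbon and the carbon that bears chlorine.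

Four bonds change, all of them bonds of the ring. C7-C5 breaks, and this is the one bond that is lost. C7-C3 rises to a double bond. C1-C5 rises to a double bond. C3-C1 drops to a single bond. No bond forms between atoms that were unbonded in the reactant. The bonds to chlorine, to the carbonyl oxygen, to the ethoxy oxygen and to the hydrogens on C3 and C5 are the same in both structures.

The product `CCO/[CH:5]=[C:1](\Cl)[CH:3]=[C:7]=O` is an open chain. C7 now bears two double bonds, one to its oxygen and one to C3, and C5 now bears the ethoxy group on a double bond to C1, the carbon with the chlorine.

In this class one molecule passes through the saddle point; level, geometries and harmonic frequencies: B3LYP-D3(BJ)/def2-SVP; an ideal gas, 298.15 K, 1 atm; barriers count from the reactant at its lowest located minimum. A Gibbs free energy of activation adds to the electronic barrier the changes in zero-point energy, thermal enthalpy and, times minus the temperature, entropy. A correction of -1.8 kcal/mol leads from 19.6 kcal/mol in electronic energy to 17.8 kcal/mol in free energy. One molecule keeps its translation and nearly all its rotation: the entropy term alone comes to -0.2 kcal/mol. 606 reactions counted for the class: a median correction of -1.8 kcal/mol, four in five between -2.4 kcal/mol and -1.3 kcal/mol; here it lies inside that range. A margin of 0.6 kcal/mol around the electronic barrier less 1.8 kcal/mol took in at least four in five of these reactions: keep it for a further reaction. Here: 19.6 kcal/mol less 1.8 kcal/mol leaves 17.8 kcal/mol, against 17.8 kcal/mol computed: 0.0 kcal/mol apart, inside the margin.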